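Start with the ring in which the bonds change, and read it off the reaction as drawn: `C[N-:1][N+:5]#[C:8]C(F)(F)F.CN(C)C(=O)[C:2]#[N:7]>>CN(C)C(=O)[c:2]1[n:1](C)[n:5][c:8](C(F)(F)F)[n:7]1`. Follow the labels round and you meet N1, N5, C8, N7 and C2, a ring of five atoms. As drawn, from left to right, this step is a 1,3-dipolar cycloaddition of a nitrile imine to a nitrile. Partner A is `C[N-:1][N+:5]#[C:8]C(F)(F)F`, which bears N1, N5 and C8, and partner B is `CN(C)C(=O)[C:2]#[N:7]`, which bears C2 and N7.

What do you see on the left? In partner A, N1 carries the methyl group and the formal negative charge, N5 carries the formal positive charge and is triply bonded to C8, and C8 bears the trifluoromethyl group. In partner B, C2 is triply bonded to N7 and bears the dimethylamide group. What has to happen? Two bonds form: C8-N7 closes one side of the ring and N1-C2 closes the other. The drawing shows no bond that breaks. Do the two new bonds change in step, or does one of them open the way?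

Go to the transition state and measure. The optimised structure has 2.05 Å for C8-N7 and 2.40 Å for N1-C2 at the transition state. Now for how far each bond has come. Bond orders are Wiberg bond orders in the IAO basis and charges are IAO charges, at B3LYP-D3(BJ)/def2-SVP. C8-N7 stands at 23% of its change in bond order at the transition state, and N1-C2 stands at 12% of its change in bond order. Which of the two moves first? Along the path C8-N7 changes before N1-C2. What about the rest of the ring? The calculation has an N5-N1 bond order of 1.52 at the transition state, a C8-N5 bond order of 1.94 and an N7-C2 bond order of 2.63. And where between reactants and product are you standing? The two forming bonds have made 17% of their change in bond order on average, and the transition state is early. The path has a single stage.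

Next, the energies. Unless something else is named, an energy here is an electronic energy at M06-2X/def2-TZVP on geometries from B3LYP-D3(BJ)/def2-SVP in the gas phase, and a barrier is counted from the separated molecules. Which partner gives electrons to the other? In the calculation, the gap from the HOMO of partner B to the LUMO of partner A at B3LYP-D3(BJ)/def2-SVP, 6.0 eV, is larger than the gap from the HOMO of partner A to the LUMO of partner B at B3LYP-D3(BJ)/def2-SVP, 5.6 eV. Now look at the charges: the transition state carries a net charge of 0.00 e on partner A at the transition state and a net charge of 0.00 e on partner B at the transition state.

What does it cost to bend each partner into shape? Computed for the two partners, the electronic distortion energy of partner A at B3LYP-D3(BJ)/def2-SVP in the gas phase, 14.0 kcal/mol, is larger than that of partner B, 1.1 kcal/mol. And what do you get back once they meet? The calculation finds an electronic interaction energy of -13.5 kcal/mol between the two distorted partners at the transition state at B3LYP-D3(BJ)/def2-SVP in the gas phase.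

How high is the climb, then? You face a barrier of 8.9 kcal/mol in electronic energy above the separated molecules at M06-2X/def2-TZVP//B3LYP-D3(BJ)/def2-SVP in the gas phase. And where does the step end? It ends with a reaction energy of -90.9 kcal/mol in electronic energy between the separate, relaxed molecules of the two sides at M06-2X/def2-TZVP//B3LYP-D3(BJ)/def2-SVP in the gas phase.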